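I start at the reactant end of the path. No bond has changed yet, and all I have is the drawing. The nitrile sulfide is `Clc1ccc([C:1]#[N+:5][S-:4])cc1`. The alkyne is `CO[C:8]#[CH:7]`. The step as drawn is `Clc1ccc([C:1]#[N+:5][S-:4])cc1.CO[C:8]#[CH:7]>>CO[c:8]1[c:1](-c2ccc(Cl)cc2)[n:5][s:4][cH:7]1`.

The step drawn here, read from left to right, is a 1,3-dipolar cycloaddition of a nitrile sulfide to an alkyne.

I read the atoms one at a time. C1 carries the chlorophenyl ring and is joined to N5 by a triple bond. N5 carries the formal plus charge. S4 sits on N5 and carries the formal minus charge. That gives me a three-atom unit, with C1 at one end and S4 at the other.

Now the alkyne. C8 carries the methoxy group. C7 carries the hydrogen. A triple bond joins C8 to C7.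

Next I compare the two sides. C8 has to meet C1. C7 has to meet S4. So two bonds form: C1-C8 and S4-C7. Nothing breaks as drawn. C1-N5 and C8-C7 stay in place as bonds of the new ring. S4 stays joined to N5. The methoxy group stays on C8, the chlorophenyl ring stays on C1, and C7 keeps its hydrogen. The ring in the product has five atoms. Going round it from C1, I meet N5, S4, C7 and C8.

That settles the bookkeeping. Now I turn to the path itself, and I fix my terms. Unless something else is named, an energy here is an electronic energy at B3LYP-D3(BJ)/def2-SVP in the gas phase, and a barrier is counted from the complex of the two partners. The bond orders are of Wiberg's kind, in the IAO basis.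

Where does the transition state lie? In the calculation, the transition state lies at 22% of the stretch of the path in which the bonds change. Judged by how far the bond changes have come, the transition state is early. The path runs in one stage.

How high is the barrier? The climb comes out as a barrier in electronic energy above the complex of the two partners at B3LYP-D3(BJ)/def2-SVP in the gas phase that comes to 15.8 kcal/mol. Beside it stands a barrier in electronic energy above the complex of the two partners at ωB97M-V/def2-TZVP//B3LYP-D3(BJ)/def2-SVP in the gas phase that comes to 18.3 kcal/mol.

I go back to the atoms now. What separates C1 from C8, and S4 from C7, at this stage of the path? In the calculation, 25% into the stretch of the path in which the bonds change, the electronic energy at B3LYP-D3(BJ)/def2-SVP in the gas phase stands at 15.6 kcal/mol above the complex of the two partners; C1-C8 is 2.26 Å long (bond order 0.27), S4-C7 is 2.73 Å long (0.27).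

I move on along the path and keep my eye on the same two pairs of atoms, C1 with C8 and S4 with C7. Next comes this point: 97% into that stretch the energy stands at -63.4 kcal/mol; C1-C8 is 1.49 Å long (bond order 1.11), S4-C7 is 1.89 Å long (1.08).

At 97% of that stretch the path is not yet at its end: the energy there lies 15.5 kcal/mol above the minimum at the product end of the path. The calculation gives a reaction energy in electronic energy between the minima at the two ends of the path at B3LYP-D3(BJ)/def2-SVP in the gas phase that comes to -78.9 kcal/mol. With the geometries unchanged, a better level, ωB97M-V/def2-TZVP, gives this step a reaction energy of -86.8 kcal/mol.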